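Student: How close can somebody come to the transition state of this ring cleavage from the drawn structures alone?

Let us begin with what the forecaster had on the table. It saw the reactant `C[CH:3]1[C:9](=O)[CH2:7][C:4]1=O`, a ring of four carbon atoms with two carbonyl groups and a methyl group on C3, and the two fragments `C[CH:3]=[C:9]=O` and `O=[C:4]=[CH2:7]`. It was also told which bonds change, and at what kind of calculation the answer was aimed. It saw no energy, no length and no bond order. From the drawing anyone can read the outline. C3-C4 breaks and C7-C9 breaks. C3-C9 rises to a double bond and C7-C4 rises to a double bond. The ring falls apart into two pieces, each with a carbon-carbon double bond next to its carbonyl group.

Now the reasoning. The forecaster judged the ring opening to be the energetically costly direction of the reaction. It reasoned that the barrier should exceed this cost by whatever the reorganisation of a four-membered ring demands on top. The forecaster argued that the two bonds would not break evenly. It thought that the methyl group on C3 should support whatever partial positive or radical character develops on that carbon, so that C3-C4 would be the stretched bond at the saddle point. C7-C9 was expected to stay the shorter of the two. The forecaster concluded that the transition state would be late, since it pictured an energy-consuming step with bonds already stretched.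

We can now go through the computed geometry, bond by bond. Both ring bonds start alike: the optimised reactant has C3-C4 at 1.54 Å at the reactant end of the path and C7-C9 at 1.54 Å. At the saddle point, where the reacting atoms form a ring of four atoms, the optimised structure has C3-C4 at 1.74 Å at the transition state. For this bond next to the methyl-bearing carbon, the forecast of 2.30 Å for C3-C4 was 0.56 Å too long. The other breaking bond, between the methylene carbon and the carbonyl carbon C9, appears as C7-C9 at 2.59 Å. The forecast of 1.95 Å for C7-C9 was 0.64 Å too short.

Lengths are one way to look at a bond, bond orders another. A word on conventions: bond orders are Wiberg bond orders in the IAO basis and charges are IAO charges, at B3LYP-D3(BJ)/def2-SVP. In these terms the bond order of C3-C4 at the transition state, 0.63, is larger than that of C7-C9, 0.19. The two bonds that remain in the fragments appear as C3-C9 with a bond order of 1.24 at the transition state and C7-C4 with a bond order of 1.46. Counted as progress, C3-C4 stands at 33% of its change in bond order, and C7-C9 stands at 80% of its change in bond order. As for the sequence, along the path C7-C9 changes before C3-C4, and the path runs in one stage. Now the charges on two of the ring atoms. The methylene carbon carries a charge of -0.38 e on C7 at the reactant end of the path and a charge of -0.50 e on C7 at the transition state. Its former partner carries a charge of 0.38 e on C9 at the reactant end of the path and a charge of 0.50 e on C9 at the transition state.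

Where on the way from ring to fragments does the saddle point stand? On average the two breaking bonds stand at 57% of their change in bond order. On that question of position, the blind forecast that the transition state would be late does not hold: the transition state is central.

What remains is the energy. Here too a convention comes beforehand: energies are given in electronic energy at ωB97M-V/def2-TZVP//B3LYP-D3(BJ)/def2-SVP in the gas phase, unless something else is named, and a barrier is counted from the minimum at the reactant end of the path. For the cleavage as a whole the calculation finds a reaction energy of 23.7 kcal/mol in electronic energy between the minima at the two ends of the path at ωB97M-V/def2-TZVP//B3LYP-D3(BJ)/def2-SVP in the gas phase. The climb to the saddle point was evaluated with three functionals: on the geometries optimised at B3LYP-D3(BJ)/def2-SVP, the saddle point's and those of the minima on both sides, the barrier in electronic energy above the minimum at the reactant end of the path in the gas phase comes to 41.4 kcal/mol at B3LYP-D3(BJ)/def2-SVP, 42.3 kcal/mol at M06-2X/def2-TZVP and 44.7 kcal/mol at ωB97M-V/def2-TZVP. Against the last of these values, the blind forecast of 52.0 kcal/mol for the barrier in electronic energy above the minimum at the reactant end of the path at ωB97M-V/def2-TZVP//B3LYP-D3(BJ)/def2-SVP in the gas phase was 7.3 kcal/mol too high.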